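`C=C/[CH:4]=[CH:8]\[CH:6]=[CH:9]/[CH2:5]C(N)=O>>C=C[CH2:4]/[CH:8]=[CH:6]\[CH:9]=[CH:5]\C(N)=O`

`C=C/[CH:4]=[CH:8]\[CH:6]=[CH:9]/[CH2:5]c1ccc(F)cc1>>C=C[CH2:4]/[CH:8]=[CH:6]\[CH:9]=[CH:5]\c1ccc(F)cc1`

As drawn, from left to right, either reaction is a [1,5]-sigmatropic hydrogen shift.

Both reactions share one open chain of seven carbon atoms and the same set of bond changes. In either reactant, that chain is a linear conjugated triene with a saturated carbon at one end: a terminal vinyl group stands on C4, C4-C8 and C6-C9 are drawn as double bonds, and C5 bears H5, a second hydrogen and one further group. In both reactions, H5-C5 breaks and H5-C4 forms. C5-C9 rises to a double bond, and C6-C8 rises to a double bond. C9-C6 drops to a single bond, and C8-C4 drops to a single bond. The one group that is changed is the group on C5. The carbamoyl member carries a primary amide there, bonded through its carbonyl carbon; the 4-fluorophenyl member carries a benzene ring with fluorine para to the bond to C5. This group therefore stands directly on a reacting atom, the carbon whose bond to H5 breaks. Each product has C4 as a methylene carbon between the vinyl group and a conjugated diene, with the varied group on C5 at the end of that diene.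

No structure is optimised anew for either level: the geometries are those of B3LYP-D3(BJ)/def2-SVP; all barriers here are electronic energies in the gas phase; no lower barrier is named where the two lie within 1.0 kcal/mol; a barrier means, for both members, the height above the reactant at its lowest located minimum.

For the carbamoyl member the barrier at B3LYP-D3(BJ)/def2-SVP is 37.6 kcal/mol, for the 4-fluorophenyl member it is 35.9 kcal/mol; the 4-fluorophenyl member's is the lower by 1.7 kcal/mol.

At ωB97M-V/def2-TZVP the barrier is 40.3 kcal/mol for the carbamoyl member and 39.0 kcal/mol for the 4-fluorophenyl member, a gap of 1.3 kcal/mol with the 4-fluorophenyl member as the lower.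

From B3LYP-D3(BJ)/def2-SVP to ωB97M-V/def2-TZVP the carbamoyl member's barrier moves by +2.7 kcal/mol and the 4-fluorophenyl member's by +3.1 kcal/mol; the gap between the two, counted as the 4-fluorophenyl member's barrier less the carbamoyl member's, changes from -1.7 kcal/mol to -1.3 kcal/mol, by 0.4 kcal/mol.

With 146 pairs of 105 reactions of this class counted, a barrier's move has a median size of 2.5 kcal/mol, a gap's move one of 0.6 kcal/mol, and eight of ten gaps move by no more than 0.9 kcal/mol; of the 58 pairs whose gap is called at B3LYP-D3(BJ)/def2-SVP, the order at ωB97M-V/def2-TZVP is the same in 43, the reverse in none and too close to call in 15; this pair is one of those counted.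

For a further pair of this class, the gap at ωB97M-V/def2-TZVP is usually found within 0.9 kcal/mol of the gap at B3LYP-D3(BJ)/def2-SVP; the barriers themselves move at least twice as far: 2.5 kcal/mol in the median against 0.6 kcal/mol; how true either level is lies outside these numbers.

This pair's own move of the gap, 0.4 kcal/mol, lies within the 0.9 kcal/mol that covers eight cases of ten; the order of the two holds, with the 4-fluorophenyl member the lower at B3LYP-D3(BJ)/def2-SVP as at ωB97M-V/def2-TZVP.

How often such an estimate holds was counted on some computed cases of the class; for further cases it may hold less often.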